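`C[C:8](C)=[N+:1]=[N-:3].FC(F)[C:5]#[CH:9]`

Two methyl groups sit on C8, the carbon end of the diazo compound `CC(C)=[N+]=[N-]`, and a difluoromethyl group sits on C5 of the alkyne `[CH:9]#[C:5]C(F)F`, whose other alkyne carbon, C9, bears a single hydrogen. The reaction as drawn, with its reacting atoms labelled, is `C[C:8](C)=[N+:1]=[N-:3].FC(F)[C:5]#[CH:9]>>C[C:8]1(C)[N:1]=[N:3][CH:9]=[C:5]1C(F)F`. The step drawn here, read from left to right, is a 1,3-dipolar cycloaddition of a diazo compound to an alkyne. In the diazo compound the chain of C8, N1 and N3 is drawn with two double bonds, the positive formal charge on N1, the central nitrogen, and the negative formal charge on N3, the terminal one. On the product side stands one molecule, `C[C:8]1(C)[N:1]=[N:3][CH:9]=[C:5]1C(F)F`, which carries neither formal charge. Its ring has five members: C8, N1, N3, C9 and C5. Two bonds are new: C8-C5 forms between the diazo carbon and the alkyne carbon bearing the difluoromethyl group, and N3-C9 forms between the terminal nitrogen and the alkyne carbon bearing hydrogen. No bond is broken outright, and no atom leaves. C8-N1 drops to a single bond. C5-C9, a triple bond in the alkyne, is drawn as a double bond in the product. In the product C8 has four single bonds: to the two methyl carbons, to N1 and to C5. The energies are electronic, in the gas phase; each reaction energy is taken between the separate, relaxed molecules of the two sides; both levels are run on one set of geometries, from B3LYP-D3(BJ)/def2-SVP. From B3LYP-D3(BJ)/def2-SVP to ωB97M-V/def2-TZVP this step's reaction energy goes from -61.7 kcal/mol to -64.0 kcal/mol, a shift of -2.3 kcal/mol. Among the 479 steps counted for this class, the same change of level shifts the reaction energy by -2.4 kcal/mol in the median, by -4.2 kcal/mol to -0.6 kcal/mol in eight of ten; among those counted, this step lies inside that span. On a further step of the class, the estimate of the reaction energy at ωB97M-V/def2-TZVP is the value at B3LYP-D3(BJ)/def2-SVP less 2.4 kcal/mol, usually to within 1.8 kcal/mol (how far that span reaches from its median); the margin is on the shift between the two levels alone, not on how accurate either level is. This step by the rule: -61.7 kcal/mol less 2.4 kcal/mol comes to -64.1 kcal/mol; the value computed at ωB97M-V/def2-TZVP is -64.0 kcal/mol, a gap of 0.1 kcal/mol, inside the margin.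

How often such an estimate holds was counted on some computed cases of the class; for further cases it may hold less often.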